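What sits at the reacting atoms? In `F[C:8]F.COC(=O)[C:7]([Si](C)(C)C)=[CH2:6]>>COC(=O)[C@@:7]1([Si](C)(C)C)[C:8](F)(F)[CH2:6]1`, C7 of the alkene carries a methyl ester group and a trimethylsilyl group, C6 next to it is a methylene end with two hydrogens, and C8 of the carbene carries two fluorine atoms.

As drawn, from left to right, this step is an addition of a singlet carbene to an alkene (cyclopropanation).

Which molecules stand on each side? The left side has two separate molecules: difluorocarbene `F[C:8]F`, a neutral species whose carbon C8 has just two bonds, both to fluorine, and the alkene `[CH2:6]=[C:7](C(=O)OC)[Si](C)(C)C`, with its double bond between C6 and C7. The right side has one molecule, the cyclopropane `COC(=O)[C@:7]1([Si](C)(C)C)[CH2:6][C:8]1(F)F`, whose three-membered ring is made of C6, C7 and C8.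

Which bonds are new, and which are gone? C8-C6 forms, and C8-C7 forms. Both new bonds end at the carbene carbon, which has four bonds on the product side. C6-C7 drops to a single bond and remains in the ring, and no bond between the labelled atoms is lost.

What does the drawing add at C7? Its four neighbours in the product are C6, C8, the ester carbon and silicon, and the product is drawn as one configuration at this stereocentre.

One set of geometries, optimised at B3LYP-D3(BJ)/def2-SVP, serves both levels; a reaction energy is the difference between the separate, relaxed molecules of the two sides; the comparison is of electronic energies in the gas phase.

From B3LYP/def2-SVP to B3LYP-D3(BJ)/def2-SVP this step's reaction energy goes from -53.3 kcal/mol to -57.6 kcal/mol; that is a shift of -4.3 kcal/mol.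

In this class, with 134 steps counted, the median shift is -4.2 kcal/mol and eight of ten fall between -7.1 kcal/mol and -3.4 kcal/mol; this step, one of those counted, lies inside that span.

On a further step of the class, the reaction energy at B3LYP-D3(BJ)/def2-SVP is estimated as the one at B3LYP/def2-SVP less 4.2 kcal/mol; 2.9 kcal/mol is the margin, that span's farthest reach from its median; what the margin covers is the shift's spread among the counted steps, not the error of either level.

Worked on this step, -53.3 kcal/mol less 4.2 kcal/mol makes -57.5 kcal/mol, against -57.6 kcal/mol at B3LYP-D3(BJ)/def2-SVP, a gap of 0.1 kcal/mol, inside the margin.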